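What do people mean by "the barrier" of this step, when one saddle point can be quoted as several different numbers?

Good question, and we can take it slowly, starting from the bonds that have to change, by their labels, in `COC(OC)[C@H:5]1[CH:4]=[N:2][CH2:1]1>>COC(OC)/[CH:5]=[CH:4]/[N:2]=[CH2:1]`. C5-C1 breaks. C5-C4 rises to a double bond. N2-C1 rises to a double bond. C4-N2 drops to a single bond. No bond forms between atoms that were apart at the start.

Now read the atoms around the drawn reactant. It holds a ring of four atoms, one of them nitrogen. A carbon with two methoxy groups hangs on that ring, and it stands on C5. In the product the ring is gone, and the atoms run as an open chain from C5 through C4 and N2 to C1, which is now a methylene end.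

As drawn, from left to right, this step is a four-electron ring opening of a 1-azetine.

Three questions are open. How high is the saddle point? From which point on the energy surface is that height counted? And what happens to the number when another level of theory is applied to the same structures?

Every number needs its terms: the level is ωB97M-V/def2-TZVP//B3LYP-D3(BJ)/def2-SVP in the gas phase and the energies are given in electronic energy, unless something else is named; a barrier is counted from the reactant at its lowest located minimum. On those terms, the calculation arrives at a barrier of 35.9 kcal/mol in electronic energy above the reactant at its lowest located minimum at ωB97M-V/def2-TZVP//B3LYP-D3(BJ)/def2-SVP in the gas phase.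

Take the starting point of the count next. A path also has a minimum at its reactant end, and that is a starting point of its own. Counted in that way, the step has a barrier of 35.9 kcal/mol in electronic energy above the minimum at the reactant end of the path at ωB97M-V/def2-TZVP//B3LYP-D3(BJ)/def2-SVP in the gas phase.

Now keep the structures as they are and vary the method that assigns them their energies. With the saddle point and the minima on both sides kept as optimised at B3LYP-D3(BJ)/def2-SVP, the barrier in electronic energy above the reactant at its lowest located minimum in the gas phase comes to 33.3 kcal/mol at B3LYP-D3(BJ)/def2-SVP, 33.1 kcal/mol at B3LYP/6-31G(d), 35.8 kcal/mol at M06-2X/def2-TZVP, 36.8 kcal/mol at ωB97X-D/6-311+G(d,p) and 35.9 kcal/mol at ωB97M-V/def2-TZVP.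

Each of these can also be read as a shift against the level that produced the geometries, and it helps to take them one at a time. To begin with, in electronic energy in the gas phase, the change from B3LYP-D3(BJ)/def2-SVP to B3LYP/6-31G(d)//B3LYP-D3(BJ)/def2-SVP moves the barrier, counted from the reactant at its lowest located minimum, by 0.2 kcal/mol, which counts as about the same. Then, in electronic energy in the gas phase, the change from B3LYP-D3(BJ)/def2-SVP to M06-2X/def2-TZVP//B3LYP-D3(BJ)/def2-SVP raises the barrier, counted from the reactant at its lowest located minimum, by 2.4 kcal/mol. And for the third comparison, in electronic energy in the gas phase, the change from B3LYP-D3(BJ)/def2-SVP to ωB97X-D/6-311+G(d,p)//B3LYP-D3(BJ)/def2-SVP raises the barrier, counted from the reactant at its lowest located minimum, by 3.4 kcal/mol.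

That leaves the question of where the step leads, once the chain has opened.

The step has a reaction energy in electronic energy between the minima at the two ends of the path at B3LYP-D3(BJ)/def2-SVP in the gas phase that comes to -6.9 kcal/mol.

It also has a reaction energy in electronic energy between the minima at the two ends of the path at ωB97M-V/def2-TZVP//B3LYP-D3(BJ)/def2-SVP in the gas phase that comes to -2.7 kcal/mol.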